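Question: for the reaction `Br[c:7]1o[cH:9][cH:5][cH:2]1.N/C(=[O+]\[B-](Cl)(Cl)Cl)[CH:8]=[CH2:1]>>N/C(=[O+]\[B-](Cl)(Cl)Cl)[C@@H:8]1[C@H:9]2O[C@:7](Br)([CH:2]=[CH:5]2)[CH2:1]1`, which bonds change, and how high is the barrier to that change?

Answer: two bonds have to be made, C7-C1 and C9-C8, and no bond has to be broken outright. The remaining changes are changes of order. C1-C8 drops to a single bond. C7-C2 drops to a single bond, and C5-C9 drops to a single bond. C2-C5 rises to a double bond. Read off the structures, this is the bond pattern of a Diels-Alder cycloaddition.

The diene is `Br[c:7]1[cH:2][cH:5][cH:9]o1`, a five-membered ring of four carbons and one oxygen. C7 and C9 are the two carbons bonded to that oxygen; C7 bears the bromine and C9 a hydrogen. C2 and C5 lie between them, and the double bonds are drawn at C7-C2 and C5-C9. The dienophile is `[CH2:1]=[CH:8]/C(N)=[O+]/[B-](Cl)(Cl)Cl`. Its double bond is C1-C8: C1 is the methylene end, and C8 bears the amide carbon. The amide oxygen is bound to a boron with three chlorines, and as drawn the oxygen has a formal positive charge and the boron a formal negative one.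

The labels fix the orientation: the methylene end C1 joins the bromine-bearing C7, and C8 joins C9. The product is `N/C(=[O+]\[B-](Cl)(Cl)Cl)[C@H:8]1[CH2:1][C@@:7]2(Br)[CH:2]=[CH:5][C@@H:9]1O2`. It has a six-membered carbon ring made of C7, C2, C5, C9, C8 and C1, and the oxygen of the furan bridges C7 and C9. C7 still bears the bromine, C8 still bears the amide group with its boron, and C2-C5 is the double bond of the new ring. The saddle point is endo and boron anti, with the amide carbonyl group s-cis to the C1-C8 double bond, and its reacting atoms form a ring of six atoms.

What remains is the height of the barrier to this change.

No structure was relaxed in a solvent: each number there rests on single points at the gas-phase geometries and is set against the gas phase; energies are electronic, at B3LYP-D3(BJ)/def2-SVP, the barrier counted from the complex of the two partners; 0.5 kcal/mol or less counts as about the same.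

The calculation gives the cycloaddition a barrier of 15.6 kcal/mol in the gas phase.

In acetonitrile the conductor-like model raises the barrier by 0.4 kcal/mol and SMD leaves it unchanged to the tenth of a kcal/mol: both count as about the same as in the gas phase.

In toluene the conductor-like model raises the barrier by 0.1 kcal/mol and SMD lowers it by 0.3 kcal/mol: both count as about the same as in the gas phase.

In the conductor-like model the barrier comes out about the same in acetonitrile and in toluene: 0.3 kcal/mol apart.

By charge is meant the IAO charge.

The labelled atoms are C7, C2, C5 and C9 of the furan ring and C8 and C1 of the alkene, and the bonds that change at them are C7-C1, C9-C8, C2-C5, C7-C2, C5-C9 and C1-C8.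

At the transition state the labelled atoms bear 0.15 e more charge, signs aside, than at the reactant end of the path.

Of every 100 steps computed alike whose labelled atoms bear over 0.10 e more charge, signs aside, at the transition state, acetonitrile in the conductor-like model lowers the barrier in 71, leaves it about the same in 20 and raises it in 9: this step is one of the 20 with about the same barrier; in SMD acetonitrile leaves this step's barrier about the same.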